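`CC(C)[C:3]#[N+:7][O-:1].CC[C:9]#[C:5]C>>CC[c:9]1[c:3](C(C)C)[n:7][o:1][c:5]1C`

`CC(C)[C:3]#[N+:7][O-:1].C[C:5]#[C:9]CO>>CC(C)[c:3]1[n:7][o:1][c:5](C)[c:9]1CO`

The pair shown is made of two reactions of a single class: each time, from left to right as drawn, a 1,3-dipolar cycloaddition of a nitrile oxide to an alkyne.

One group separates the two reactions: the substituent on C9 of the alkyne is ethyl in the ethyl member and hydroxymethyl in the hydroxymethyl member. The left-hand side of each reaction holds two molecules. One is the same nitrile oxide in both members, with C3 triply bonded to N7, a positive formal charge on N7 and a negative formal charge on O1. The other is an alkyne whose triple bond joins C9 to C5. The right-hand side of each reaction holds one molecule, built on a five-membered ring of C3, N7, O1, C5 and C9. Two new bonds stand there in both members, C3-C9 and O1-C5, and they link the two molecules of the left-hand side at both ends. No pair of bonded atoms is parted: C3-N7 and C9-C5 remain as ring bonds, no longer drawn triple, and the formal charges are gone. The changed group is bonded directly to C9 on each side, an alkyne carbon on the left-hand side and a ring carbon carrying the new C3-C9 bond on the right-hand side. In the hydroxymethyl member, its hydroxyl oxygen is attached to the methylene carbon on C9, not to C9 itself.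

Reaction energies are ranked with their signs, the more negative being the lower, and not ranked at 1.0 kcal/mol or less apart; for both members the reaction energy is taken between the separate, relaxed molecules of the two sides, right-hand side less left-hand side; neither the kind of energy nor the medium changes: each number is an electronic reaction energy in the gas phase; the four numbers rest on the structures optimised at B3LYP-D3(BJ)/def2-SVP. The ethyl member has a reaction energy of -79.6 kcal/mol at B3LYP-D3(BJ)/def2-SVP, the hydroxymethyl member one of -83.0 kcal/mol; the difference comes to 3.4 kcal/mol, and the lower value belongs to the hydroxymethyl member. Taken at ωB97M-V/def2-TZVP, the reaction energy is -82.6 kcal/mol in the ethyl member's case and -84.7 kcal/mol in the hydroxymethyl member's; the hydroxymethyl member's reaction energy is the lower of the two, by 2.1 kcal/mol. The hydroxymethyl member's reaction energy less the ethyl member's equals the energy of an exchange on paper, in which the hydroxymethyl member's reaction runs forwards and the ethyl member's backwards. The shifts from B3LYP-D3(BJ)/def2-SVP to ωB97M-V/def2-TZVP are -3.0 kcal/mol (the ethyl member) and -1.7 kcal/mol (the hydroxymethyl member); with its sign, the difference is -3.4 kcal/mol before and -2.1 kcal/mol after the change, 1.3 kcal/mol apart. For this class the count runs over 245 pairs, which draw on 172 reactions: a pair's difference changes by a median of 0.5 kcal/mol, against 3.2 kcal/mol for a reaction energy alone, both as sizes; in eight pairs out of ten the change is 1.1 kcal/mol or less; for the 156 pairs that can be ranked at B3LYP-D3(BJ)/def2-SVP, the ranking at ωB97M-V/def2-TZVP is the same in 135, reversed in none and too close to call in 21; this pair is one of the pairs counted for the class. For one more pair from the class, the difference at ωB97M-V/def2-TZVP can be put equal to the one at B3LYP-D3(BJ)/def2-SVP, a rule that is off by 1.1 kcal/mol or less eight times out of ten; the lower member stays the lower in 135 of 156 pairs that can be ranked; one reaction energy alone shifts by 3.2 kcal/mol in the median, at least double the 0.5 kcal/mol of a difference; what is measured is the change of level, not the error of either level. Carried over unchanged, this pair's difference would be off by 1.3 kcal/mol, outside the 1.1 kcal/mol allowed; at B3LYP-D3(BJ)/def2-SVP as at ωB97M-V/def2-TZVP, the lower reaction energy belongs to the hydroxymethyl member.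

How often such an estimate holds was counted on some computed cases of the class; for further cases it may hold less often.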